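What changes in this step, atom by atom, and what sits at the atoms that react?

Start with the groups on those atoms, which the labelled reaction carries: `CC[C:8](CC)([CH2:7]C#N)[S@@:4](C)=[O:5]>>CC[C:8](CC)=[CH:7]C#N.C[S:4][OH:5]`.

The step drawn here, read from left to right, is a sulfoxide syn elimination.

On the left stands a single molecule, `CC[C:8](CC)([CH2:7]C#N)[S@@:4](C)=[O:5]`. C8 bears two ethyl groups and is joined to both C7 and S4. C7 bears the cyano group and two hydrogens, of which H7 is the one that moves. S4 bears a methyl group and O5, and it is the stereocentre of the drawing. On the right stand two molecules. One is `CC[C:8](=[CH:7]C#N)CC`, where C8 bears the two ethyl groups and C7 bears the cyano group and one hydrogen. The other is `C[S:4][OH:5]`, where S4 bears the methyl group and O5, and O5 bears the former H7. Sulfur and oxygen are drawn with a double bond on the left and a single bond on the right. H7-O5 is the new bond, formed as H7 passes from C7 to O5. H7-C7 breaks, and C8-S4 breaks as well. C7-C8 rises to a double bond. On neither side does the drawing carry a formal charge.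

The comparison is of electronic energies in the gas phase; one set of geometries, optimised at B3LYP-D3(BJ)/def2-SVP, serves both levels; a reaction energy is the difference between the separate, relaxed molecules of the two sides.

This step's reaction energy reads 7.0 kcal/mol at B3LYP-D3(BJ)/def2-SVP and 12.5 kcal/mol at ωB97M-V/def2-TZVP, a shift of +5.5 kcal/mol.

In this class, with 121 steps counted, shifts run from +4.6 kcal/mol to +7.3 kcal/mol in eight cases of ten, with a median of +6.0 kcal/mol; this step is among those counted and lies inside that span.

For a further step of this class, its reaction energy at B3LYP-D3(BJ)/def2-SVP plus 6.0 kcal/mol stands for the one at ωB97M-V/def2-TZVP; 1.4 kcal/mol is the margin, as far as that span reaches from the median; the margin tells how well the one level can stand in for the other in this class, not how accurate either is.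

For this step the rule yields 7.0 kcal/mol plus 6.0 kcal/mol, that is 13.0 kcal/mol; at ωB97M-V/def2-TZVP the calculation gives 12.5 kcal/mol; the difference, 0.5 kcal/mol, is inside the margin; taken over unchanged, the value at B3LYP-D3(BJ)/def2-SVP would lie 5.5 kcal/mol from the one at ωB97M-V/def2-TZVP.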